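What a forecaster has before any calculation is the drawing: the two structures and the bonds that change, with the level and the medium named, and with no computed number of any kind. The step to be judged is `C[C:8]([CH3:2])=[C:5](C)[C:1](c1cccc(F)c1)=[O:7]>>C[C:8](=[CH2:2])/[C:5](C)=[C:1](/c1cccc(F)c1)[OH:7]`. The step drawn here, read from left to right, is a [1,5] sigmatropic shift of hydrogen from a methyl group, cis to the carbonyl group, to the oxygen of an enone or enal, giving a dienol.

Reading the labels gives the frame of the reactant. C1 is the carbonyl carbon: it carries O7, a fluorophenyl ring and C5. C5 carries a methyl group and is double-bonded to C8. C8 carries two methyl groups, and one of them is the group of C2, which holds H2. The heavy atoms of interest run in a chain from C2 through C8, C5 and C1 to O7, so C2 and O7 are the two ends of that chain. The fluorine stands on the ring, and no bond of the ring changes in the drawing. One bond breaks and one forms: H2-C2 breaks and H2-O7 forms. The double bonds move along the chain. C2-C8 rises to a double bond, C8-C5 drops to a single bond, C5-C1 rises to a double bond and C1-O7 drops to a single bond. In the product, O7 carries the former H2, C2 has become a methylene end on C8, and a methyl group remains on each of C5 and C8.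

The forecaster reasoned that a ketone conjugated with an aryl ring should be more stable than its enol. It concluded that the step would run uphill. The forecaster thought that the aryl group and its fluorine would do little to rescue the enol. It judged the barrier from a methyl hydrogen moving to oxygen along a cyclic path with an uphill outcome. The forecaster argued that an uphill step should give a transition state resembling the product more than the reactant. It inferred that the transition state would be late. It expected H2-C2 to be stretched at that point and H2-O7 to be already short.

Three questions go to the calculation: how high the barrier is, how long the two bonds to H2 are at the transition state, and where along the path that structure lies.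

Now the energies. Unless the sentence names something else, read every energy as electronic energy at ωB97M-V/def2-TZVP on geometries from B3LYP-D3(BJ)/def2-SVP in the gas phase and every barrier as measured from the reactant at its lowest located minimum. For the step as a whole the calculation gives a reaction energy of 10.6 kcal/mol at ωB97M-V/def2-TZVP//B3LYP-D3(BJ)/def2-SVP in the gas phase, in electronic energy, between the reactant and the product, each at its lowest located minimum. The saddle point of the step stands at a 31.8 kcal/mol barrier at ωB97M-V/def2-TZVP//B3LYP-D3(BJ)/def2-SVP in the gas phase, in electronic energy, above the reactant at its lowest located minimum. The blind forecast of 39.0 kcal/mol for the barrier in electronic energy above the reactant at its lowest located minimum at ωB97M-V/def2-TZVP//B3LYP-D3(BJ)/def2-SVP in the gas phase proved 7.2 kcal/mol too high.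

What kind of saddle point is it? The optimised structure has a single imaginary frequency of 1747i cm-1. Of the stretching of the two forming and breaking bonds in the imaginary mode, H2-O7 makes up 55%. The path runs in one stage.

The lengths of the two bonds to H2 come next, one bond at a time. The carbon end starts with H2-C2 at 1.09 Å at the reactant end of the path, and the saddle point has H2-C2 at 1.38 Å at the transition state. The forecast of 1.40 Å for H2-C2 proved 0.02 Å too long, which counts as a hit. The oxygen end of the path finishes with H2-O7 at 0.97 Å at the product end of the path, and the saddle point has H2-O7 at 1.24 Å at the transition state. The forecast of 1.25 Å for H2-O7 proved 0.01 Å too long, which counts as a hit.

A second view of the passage comes from the electrons. By bond order is meant the Wiberg bond order in the IAO basis, by charge the IAO charge, at B3LYP-D3(BJ)/def2-SVP. The three atoms of the transfer begin with H2 with a charge of 0.15 e at the reactant end of the path, C2 with a charge of -0.39 e and O7 with a charge of -0.41 e. The saddle point shows H2 with a charge of 0.27 e at the transition state, C2 with a charge of -0.46 e and O7 with a charge of -0.44 e.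

How far has each bond come? The two bonds to H2 show a bond order of 0.44 for H2-C2 and a bond order of 0.42 for H2-O7. Along the carbon chain stand a bond order of 1.37 for C2-C8 and a bond order of 1.35 for C8-C5. Toward the oxygen end stand a bond order of 1.35 for C5-C1 and a bond order of 1.37 for C1-O7. H2-C2 has covered 56% of the way to its product bond order, and H2-O7 has covered 51% of the way to its product bond order. The two forming and breaking bonds have made 54% of their change in bond order on average. The calculation also assigns this structure a synchronicity of 0.95 at the transition state. At the transition state, H2-C2 and H2-O7 are about equally far along. The blind forecast that the transition state would be late does not hold: the transition state is central.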